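The groups at the reacting atoms can be read off the drawn reaction, `COC(=O)C[C:6]1=[C:3](Cl)[CH2:8][O:2][C:5](=O)[CH2:9]1>>COC(=O)C[C:6]([C:3](Cl)=[CH2:8])=[CH2:9].O=[C:5]=[O:2]`. C3 bears a chlorine atom. C6 bears a side chain, a methylene group that carries a methyl ester group. C8 and C9 are ring methylene carbons, and C5 is a carbonyl carbon, bonded to the ring oxygen O2 and to C9. As drawn, from left to right, this step is a retro-hetero-Diels-Alder loss of carbon dioxide from a 3,6-dihydro-2-pyranone to a diene.

The reactant `COC(=O)C[C:6]1=[C:3](Cl)[CH2:8][O:2][C:5](=O)[CH2:9]1` holds a six-membered ring of five carbon atoms and one oxygen atom. Going round it from C6, one meets the double bond to C3, then C8, O2, C5 and C9, and C9 is bonded back to C6. Every atom of this ring takes part in a bond change, while the chlorine atom and the side chain take part in none. C8 stands next to the chlorine-bearing C3 and carries O2. C9 stands next to the side-chain-bearing C6 and carries C5. The two ring methylene carbons thus hold the two ends of the unit that departs.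

Two bonds of the ring break. C9-C5 breaks, a carbon-carbon bond, and C8-O2 breaks, a carbon-oxygen bond. The atoms C5 and O2, with the carbonyl oxygen on C5, depart as carbon dioxide, `O=[C:5]=[O:2]`. In that molecule O2-C5 rises to a double bond, and C5 carries two double bonds to oxygen.

The four remaining ring carbons stay joined as an open chain, running from C8 through C3 and C6 to C9. Within this chain C3-C8 rises to a double bond and C9-C6 rises to a double bond, while C6-C3 drops to a single bond. The ring double bond of the reactant has thus given way to two double bonds at the ends of the chain. No hydrogen atom changes its place, and each of the other four changes acts on a bond already drawn in the reactant. The diene `[CH2:8]=[C:3](Cl)[C:6](=[CH2:9])CC(=O)OC` has methylene ends at C8 and C9, with the chlorine atom on the inner carbon C3 and the side chain on the inner carbon C6.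

At B3LYP-D3(BJ)/def2-SVP in the gas phase: electronic energies, counted from the minimum at the reactant end of the path; a bond's progress is the share made of its change in Wiberg bond order between the path's two ends. 40.1 kcal/mol is the barrier, -1.8 kcal/mol the reaction energy. At the saddle point C9-C5 measures 1.77 Å (bond order 0.61) and C8-O2 measures 2.17 Å (bond order 0.29). On the mean the two breaking bonds have come 53% of their way at the saddle point; the 409 steps of its class computed alike show a median of 53%, eight of ten between 50% and 56%: this step lies inside that span. Cut in two at their median reaction energy, -0.4 kcal/mol, these steps stand so: the half with the lower reaction energies has its saddle points at a median of 53%, the other half at 54%: within a point of each other: in this class the two halves do not part; this step is of the half with the lower reaction energies. Its class beside two others computed alike, in the order of their median reaction energies; each gives that median and the median of how far the bonds have come at the saddle points: a 1,3-dipolar cycloaddition of an azomethine ylide to an alkyne, 123 steps: -67.2 kcal/mol, 21%; a 1,3-dipolar cycloaddition of an azimine to an alkene, 45 steps: -26.9 kcal/mol, 39%; this step's class, 409 steps: -0.4 kcal/mol, 53%. Over the steps of this step's class the bond in C9-C5's place is the further along at the saddle point in 0 of every 100, the one in C8-O2's place in 100; in 0 the two are level or no call can be made; in this step C8-O2 is the further along. Eight of ten or more of the steps of this step's class keep within 3 points of its median; allow for as much on a next step of the class.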